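`C/[CH:4]=[CH:9]/O.C[NH:3][CH:2]=O`

The ring of four reacting atoms at the saddle point, C2, N3, C4 and C9, belongs to the reaction `C/[CH:4]=[CH:9]/O.C[NH:3][CH:2]=O>>C[CH:4]([CH:9](O)[CH:2]=O)[NH:3]C`. A carbon-carbon bond forms, a carbon-nitrogen bond forms, a carbon-nitrogen bond breaks and a carbon-carbon double bond becomes a single bond: this step and the other members of its class, steps that start from two molecules, taken from a public data set and computed anew, share this pattern of bonds. For the class it counts which bonds change and which of them share an atom, nothing else in the molecules; no member has more than 10 non-hydrogen atoms. One molecule is an enol, a three-carbon chain whose double bond joins C4 and C9. C4 bears a methyl group and a hydrogen. C9 bears a hydroxyl group and a hydrogen, and the methyl and hydroxyl groups are drawn trans across the double bond. The other molecule is a formamide with a methyl group on its nitrogen. N3 bears that methyl group and a hydrogen, and it is bonded to C2, the formyl carbon, which carries the carbonyl oxygen and a hydrogen of its own. C2-C9 forms, joining the formyl carbon to the hydroxyl-bearing carbon of the enol. N3-C4 forms, joining the nitrogen to the methyl-bearing carbon. N3-C2 breaks, which parts the amide link between the nitrogen and the formyl carbon. C9-C4 drops to a single bond. In the product, C2 is the carbon of an aldehyde group attached to C9, C9 bears the hydroxyl group, and C4 bears the methyl group and the secondary amine nitrogen N3. Both barriers count from the separated molecules, at B3LYP-D3(BJ)/def2-SVP, with geometries and harmonic frequencies of that level, as ideal gases at 298.15 K and 1 atm each; in this class two molecules meet at the saddle point. Zero-point energy, thermal enthalpy and entropy all change on the way up; the first two changes, and minus the temperature times the third, make the electronic barrier a free energy of activation. This step's barrier: 55.4 kcal/mol in electronic energy, 68.7 kcal/mol in free energy; the correction is +13.3 kcal/mol. The entropy term alone comes to +13.8 kcal/mol: at the saddle point two molecules move as one unit, and free motion has turned into vibration. The class is counted over 210 steps: their median correction is +14.1 kcal/mol, and four in five of them fall between +12.6 kcal/mol and +15.5 kcal/mol; the step told here lies inside that range. Adding 14.1 kcal/mol to the electronic barrier of each of these steps gave the one in free energy to within 1.5 kcal/mol in at least four cases in five: the margin to keep. Here: 69.5 kcal/mol by the sum, 68.7 kcal/mol by the calculation: 0.8 kcal/mol apart, inside the margin.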